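`[CH:4]#[N+:3][S-:6].C[C:7](C)=[CH:9]C=O>>C[C:7]1(C)[CH:4]=[N:3][S:6][C@@H:9]1C=O`

`[CH:4]#[N+:3][S-:6].C[C:7](C)=[CH:9]c1cccnc1>>C[C:7]1(C)[CH:4]=[N:3][S:6][C@@H:9]1c1cccnc1`

Each of the two reactions drawn here, read from left to right, is a 1,3-dipolar cycloaddition of a nitrile sulfide to an alkene.

Same in the formyl member and the 3-pyridyl member: the nitrile sulfide carries one hydrogen on C4, C4 is triply bonded to N3, N3 has the positive charge and S6 the negative one. Same on the alkene side too: C7 carries two methyl groups and is double-bonded to C9, and C9 carries one hydrogen. Two bonds form in both reactions, C4-C7 and S6-C9, and no bond is drawn as breaking. C7-C9 drops to a single bond. C4-N3 is drawn triple on the left and double on the right. Each product is a five-membered ring holding one sulfur, one nitrogen and three carbons. Going round it: C4, N3, S6, C9, C7. C7 keeps both methyl groups, and C9 is a stereocentre, drawn as one configuration. The one thing changed is the group on C9. The formyl member has a formyl group there, attached through its carbon. The 3-pyridyl member has a pyridine ring, attached through a ring carbon with one further carbon between it and the ring nitrogen. C9 is a reacting atom, so the changed group sits directly on an atom that gains a bond.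

A gap is called only where it is larger than 1.0 kcal/mol; the barriers are told in electronic energy, in the gas phase; both levels are asked on one set of geometries, optimised at B3LYP-D3(BJ)/def2-SVP; for either member a barrier is the height above the separated molecules.

At B3LYP-D3(BJ)/def2-SVP the calculation gives 4.2 kcal/mol for the formyl member and 6.2 kcal/mol for the 3-pyridyl member; the gap is 2.0 kcal/mol, and the lower barrier is the formyl member's.

At B3LYP-D3(BJ)/def2-TZVP the barrier is 6.3 kcal/mol for the formyl member and 8.6 kcal/mol for the 3-pyridyl member: the formyl member has the lower one, by 2.3 kcal/mol.

The barriers move by +2.1 kcal/mol for the formyl member and by +2.4 kcal/mol for the 3-pyridyl member between B3LYP-D3(BJ)/def2-SVP and B3LYP-D3(BJ)/def2-TZVP; the 3-pyridyl member's barrier less the formyl member's makes a gap of +2.0 kcal/mol before the change and of +2.3 kcal/mol after, a move of 0.3 kcal/mol.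

Across 522 counted pairs of 364 reactions in this class, 2.7 kcal/mol is the median size of a barrier's move and 0.4 kcal/mol that of a gap's; eight of ten gaps move by 0.8 kcal/mol or less; among the 284 pairs with a called gap at B3LYP-D3(BJ)/def2-SVP the order is the same at B3LYP-D3(BJ)/def2-TZVP for 254, the other way round for none and too close to call for 30; this pair is among those counted.

When a further pair of the class is taken up, the gap at B3LYP-D3(BJ)/def2-SVP carries over to B3LYP-D3(BJ)/def2-TZVP as it is, within 0.8 kcal/mol in eight cases of ten; the barriers themselves move at least twice as far: 2.7 kcal/mol in the median against 0.4 kcal/mol; how true either level is lies outside these numbers.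

Here the gap moves by 0.3 kcal/mol and so lies within the 0.8 kcal/mol that eight of ten keep; the pair's order holds: the formyl member has the lower barrier at B3LYP-D3(BJ)/def2-SVP and at B3LYP-D3(BJ)/def2-TZVP.

How often such an estimate holds was counted on some computed cases of the class; for further cases it may hold less often.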